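What number is "the barrier" of the step drawn below, and on what does that number depend?

The bonds to be made and broken stand in the reaction as drawn: `C[C:3](=[O:7])[C-:5](C)[N+:2]#[C:9]C#N>>C[c:3]1[o:7][c:9](C#N)[n:2][c:5]1C`. C9-O7 is the one bond that forms, and none is drawn as breaking. O7 is the carbonyl oxygen on C3. C9 is the carbon beyond N2, and it carries the cyano group. The drawing places a negative charge on C5 and a positive charge on N2, and a methyl group stands on each of C3 and C5 on both sides of the arrow. Elsewhere the drawn bonds are rewritten: C3-O7 drops to a single bond, C5-C3 rises to a double bond, and C9-N2 drops to a double bond. The product is drawn with a five-membered ring. As drawn, from left to right, this step is a ring closure of a C-acyl nitrile ylide to an oxazole.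

The questions are then plain. How high is the barrier of this step? From which point is it counted? How far does the number move with the level of theory, and how far with a continuum solvent?

An energy needs its convention: here the level is ωB97M-V/def2-TZVP//B3LYP-D3(BJ)/def2-SVP in the gas phase, energies are told in electronic energy and a barrier is measured from the reactant at its lowest located minimum, save where something else is named. On that footing, the calculation finds a 2.4 kcal/mol barrier at ωB97M-V/def2-TZVP//B3LYP-D3(BJ)/def2-SVP in the gas phase, in electronic energy, above the reactant at its lowest located minimum.

The starting point comes next. The minimum at the reactant end of the path is a zero of its own, and counted from there the computed climb is a 2.4 kcal/mol barrier at ωB97M-V/def2-TZVP//B3LYP-D3(BJ)/def2-SVP in the gas phase, in electronic energy, above the minimum at the reactant end of the path.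

Now the level of theory, with the geometries left as they are. With the saddle point and the minima on both sides kept as optimised at B3LYP-D3(BJ)/def2-SVP, the barrier in electronic energy above the reactant at its lowest located minimum in the gas phase comes to 2.1 kcal/mol at B3LYP-D3(BJ)/def2-SVP, 1.4 kcal/mol at B3LYP-D3(BJ)/6-31G(d), 4.4 kcal/mol at M06-2X/def2-TZVP, 3.1 kcal/mol at ωB97X-D/6-311+G(d,p) and 2.4 kcal/mol at ωB97M-V/def2-TZVP. Each of the other single-point levels can then be set against the level of the geometry itself. For the smaller basis set, in electronic energy in the gas phase, the change from B3LYP-D3(BJ)/def2-SVP to B3LYP-D3(BJ)/6-31G(d)//B3LYP-D3(BJ)/def2-SVP moves the barrier, counted from the reactant at its lowest located minimum, by 0.7 kcal/mol: the two values count as about the same. The second comparison runs as follows in the same terms: in electronic energy in the gas phase, the change from B3LYP-D3(BJ)/def2-SVP to M06-2X/def2-TZVP//B3LYP-D3(BJ)/def2-SVP raises the barrier, counted from the reactant at its lowest located minimum, by 2.3 kcal/mol. For the third, in electronic energy in the gas phase, the change from B3LYP-D3(BJ)/def2-SVP to ωB97X-D/6-311+G(d,p)//B3LYP-D3(BJ)/def2-SVP moves the barrier, counted from the reactant at its lowest located minimum, by 1.0 kcal/mol: the two values count as about the same.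

Solvent comes last, through two continuum models for each of two solvents. With the first model, at B3LYP-D3(BJ)/def2-SVP, in electronic energy, a conductor-like polarizable continuum model of acetonitrile in place of the gas phase raises the barrier, counted from the reactant at its lowest located minimum, by 1.1 kcal/mol. With the second, at B3LYP-D3(BJ)/def2-SVP, in electronic energy, the SMD (solvation model based on density) continuum model of acetonitrile in place of the gas phase raises the barrier, counted from the reactant at its lowest located minimum, by 1.3 kcal/mol. The other solvent gets the same treatment. Here, at B3LYP-D3(BJ)/def2-SVP, in electronic energy, a conductor-like polarizable continuum model of toluene in place of the gas phase moves the barrier, counted from the reactant at its lowest located minimum, by 0.6 kcal/mol: the two values count as about the same. Its second model gives this result: at B3LYP-D3(BJ)/def2-SVP, in electronic energy, the SMD (solvation model based on density) continuum model of toluene in place of the gas phase moves the barrier, counted from the reactant at its lowest located minimum, by 1.0 kcal/mol: the two values count as about the same.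

Where does the step lead? The step shows a reaction energy of -41.5 kcal/mol at B3LYP-D3(BJ)/def2-SVP in the gas phase, in electronic energy, between the minima at the two ends of the path. The calculation gives a reaction energy of -50.7 kcal/mol at ωB97M-V/def2-TZVP//B3LYP-D3(BJ)/def2-SVP in the gas phase, in electronic energy, between the minima at the two ends of the path.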